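I start with the reactant, `COc1cccc([C@@H:2]([CH:3]=[CH2:9])[O:4][C:1]#[N:6])c1`. C2 is the busy carbon. It carries the methoxy-substituted phenyl ring, a hydrogen, the vinyl group through C3, and the oxygen O4. O4 in turn holds the cyanate carbon C1, and C1 is triply bonded to N6. At the other side of C2, the vinyl group ends in the methylene carbon C9.

Now the product, `COc1cccc(/[CH:2]=[CH:3]\[CH2:9][N:6]=[C:1]=[O:4])c1`. The nitrogen sits on C9. O4 has let go of C2. I read off the changes one by one. N6-C9 forms. O4-C2 breaks. C2-C3 rises to a double bond. C3-C9 drops to a single bond. C1-O4 rises to a double bond. N6-C1 drops to a double bond. The cyanate has turned into an isocyanate, and the alkene has moved next to the phenyl ring.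

I count the reacting atoms around: C2, C3, C9, N6, C1, O4. At the transition state they form a ring of six atoms.

What is open? Where on the path does the transition state lie? Which of the two bonds, the one that breaks or the one that forms, changes sooner? How high is the barrier?

I need conventions for what comes next. For the energies, what follows is electronic energy at B3LYP-D3(BJ)/def2-SVP in the gas phase wherever nothing else is named, with each barrier counted from the minimum at the reactant end of the path. For the bonds, bond orders are Wiberg bond orders in the IAO basis.

I walk the path from the reactant end. I look at two things in the molecule: how long the link from O4 to the benzylic carbon is, and how wide the gap between the nitrogen and the methylene end is. The computed path has a point close to the start of the stretch: 3% into the stretch of the path in which the bonds change, the electronic energy at B3LYP-D3(BJ)/def2-SVP in the gas phase stands at 8.2 kcal/mol above the minimum at the reactant end of the path; N6-C9 is 2.88 Å long (bond order 0.02), O4-C2 is 1.62 Å long (0.70).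

I keep my eye on the same two distances and move on to the top of the energy profile. Where is it? In the calculation, the transition state lies at 31% of the stretch of the path in which the bonds change. At that place, 31% into the stretch of the path in which the bonds change, the electronic energy at B3LYP-D3(BJ)/def2-SVP in the gas phase stands at 12.9 kcal/mol above the minimum at the reactant end of the path; N6-C9 is 2.60 Å long (bond order 0.13), O4-C2 is 2.05 Å long (0.32).

That gives me both bonds at the saddle point, side by side. Now the question of sequence over the whole path. The calculation settles it: along the path N6-C9 lags behind O4-C2.

How high is the climb, then? The path's own level yields a barrier in electronic energy above the minimum at the reactant end of the path at B3LYP-D3(BJ)/def2-SVP in the gas phase that comes to 12.9 kcal/mol. A single-point energy on the same geometries gives a barrier in electronic energy above the minimum at the reactant end of the path at ωB97M-V/def2-TZVP//B3LYP-D3(BJ)/def2-SVP in the gas phase that comes to 18.7 kcal/mol.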